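`CCC[C:1]1=[CH:5][C@H:6]([B:7]2OCCO2)[CH:4]=[CH:8]1`

Take nothing here on trust except the drawing. The drawing shows two rings of five atoms, one all carbon, one with two oxygens in it. C6 carries B7 and one hydrogen. Its ring neighbours are C5 and C4. C4 carries a hydrogen and is double-bonded to C8. C5 is double-bonded to C1, which bears the propyl group. B7 carries both oxygens of the second ring. As drawn, the step reads `CCC[C:1]1=[CH:5][C@H:6]([B:7]2OCCO2)[CH:4]=[CH:8]1>>CCC[C:1]1=[CH:8][C@@H:4]([B:7]2OCCO2)[CH:6]=[CH:5]1`. As drawn, from left to right, this step is a [1,5]-sigmatropic shift of a boryl group around a cyclopentadiene ring. The two sides of this step are mirror images of one molecule, which a drawing without stereo marks does not show: the step is degenerate.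

Which bonds must change? B7-C4 forms and B7-C6 breaks. C4-C8 and C1-C5 drop to single bonds, while C6-C5 and C8-C1 rise to double bonds.

What could be argued from these structures alone? The forecaster reasoned that the empty orbital on boron would let B7 bridge C6 and C4 in a single motion. The forecaster expected one smooth stage with no intermediate. It reasoned that two like ends of the path would force B7-C6 and B7-C4 to change together, and it concluded that the transition state should be central. It argued that the two oxygens would damp the bridging by feeding the empty orbital on boron, and it judged that the barrier should reflect both that damping and the ease of boron migration.

Each of these claims needs testing against the path. The setting, unless another is named: electronic energy, B3LYP-D3(BJ)/def2-SVP, the gas phase, with a barrier measured from the minimum at the reactant end of the path. The bond orders are of Wiberg's kind, in the IAO basis.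

How far does B7 stand from C4 on the climb? 24% into the stretch of the path in which the bonds change, the electronic energy at B3LYP-D3(BJ)/def2-SVP in the gas phase stands at 7.7 kcal/mol above the minimum at the reactant end of the path; B7-C4 is 2.07 Å long (bond order 0.19), B7-C6 is 1.60 Å long (0.81).

Where does the transition state lie? The transition state lies at 51% of the stretch of the path in which the bonds change.

And how high is that saddle? The saddle carries a barrier of 13.7 kcal/mol in electronic energy above the minimum at the reactant end of the path at ωB97M-V/def2-TZVP//B3LYP-D3(BJ)/def2-SVP in the gas phase. The path's own figure is a barrier of 13.2 kcal/mol in electronic energy above the minimum at the reactant end of the path at B3LYP-D3(BJ)/def2-SVP in the gas phase. The blind forecast of 20.0 kcal/mol for the barrier in electronic energy above the minimum at the reactant end of the path at B3LYP-D3(BJ)/def2-SVP in the gas phase came out 6.8 kcal/mol too high.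

And the place of the saddle on the way? The blind forecast that the transition state would be central holds: early or late is judged here by the bond orders: on average the two forming and breaking bonds have come 49% of their way at the transition state (early under 40%, late over 60%), which makes it central; the place on the way, in per cent of the stretch, is a second measure. The blind forecast that the path would run in one stage holds: the path runs in one stage.

For the two bonds at B7, B7-C4 is half changed at 48% of the stretch of the path in which the bonds change, and B7-C6 is half changed at 54% of that stretch. The blind forecast that the two bonds would change together along the path has the numbers leaning against it: they put B7-C4 ahead, though not by enough on every measure for a firm call.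

What is left of B7-C6 on the far side of the saddle? 97% into the stretch of the path in which the bonds change, the electronic energy at B3LYP-D3(BJ)/def2-SVP in the gas phase stands at 3.3 kcal/mol above the minimum at the reactant end of the path; B7-C4 is 1.59 Å long (bond order 0.85), B7-C6 is 2.23 Å long (0.12). From the point at 97% of that stretch the energy has 2.2 kcal/mol yet to fall to the minimum at the product end of the path. The calculation gives a reaction energy that comes to 1.1 kcal/mol in electronic energy between the minima at the two ends of the path at B3LYP-D3(BJ)/def2-SVP in the gas phase.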